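`CS[C:7](=[S:2])[O:4][c:1]1cccc(C2CC2)c1`

Notes to self: the bonds to make and break are C1-S2 and C1-O4, in `CS[C:7](=[S:2])[O:4][c:1]1cccc(C2CC2)c1>>CS[C:7]([S:2][c:1]1cccc(C2CC2)c1)=[O:4]`. As drawn, from left to right, this step is a 1,3 shift of an aryl group from oxygen to sulfur in O-aryl thiono compounds.

The reactant is `CS[C:7](=[S:2])[O:4][c:1]1cccc(C2CC2)c1`. C7 is the thiocarbonyl carbon: it has a double bond to S2, a single bond to O4, and a methylsulfanyl group as its third substituent. S2 is terminal, bonded to C7 alone. O4 bridges C7 and C1, and C1 is a carbon of a benzene ring. A cyclopropyl group sits on that ring, meta to C1, and both ring neighbours of C1 carry hydrogen. The reacting atoms make a chain running from S2 through C7 and O4 to C1, with S2 and C1 as its two ends.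

The product is `CS[C:7](=[O:4])[S:2][c:1]1cccc(C2CC2)c1`. C1-S2 is the new bond and C1-O4 is lost. O4-C7 rises to a double bond and C7-S2 drops to a single bond. O4 is now the terminal atom on C7, and S2 bridges C7 and the ring.

Gas phase, electronic energies, barriers from the reactant at its lowest located minimum; the geometries come from B3LYP-D3(BJ)/def2-SVP. This step's barrier is 40.5 kcal/mol at B3LYP-D3(BJ)/def2-SVP and 38.2 kcal/mol at B3LYP-D3(BJ)/def2-TZVP: it moves by -2.3 kcal/mol. For that change the class's median is -2.3 kcal/mol over 253 steps computed alike; eight of ten lie between -2.5 kcal/mol and -1.9 kcal/mol; this step lies inside that span. For a next step computed alike expect the barrier at B3LYP-D3(BJ)/def2-TZVP within 0.4 kcal/mol of its barrier at B3LYP-D3(BJ)/def2-SVP plus the class's median: in the class itself that held for eight of ten or more of the steps. The bare distance between this step's two barriers is 2.3 kcal/mol; the median puts the sum at 38.2 kcal/mol, a distance of 0.0 kcal/mol: within the allowance. This step belongs to the 253 steps counted.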